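`C(c1c(O)ccc(C(C)(C)C)c1)(c1c(OC[CH:5]=[CH2:2])[c:7]cc(C(C)(C)C)c1)c1c(O)ccc(c1)C(C)(C)C`

A: Take the bonds C2-C7 and C2-C5 in this step: `C(c1c(O)ccc(C(C)(C)C)c1)(c1c(OC[CH:5]=[CH2:2])[c:7]cc(C(C)(C)C)c1)c1c(O)ccc(c1)C(C)(C)C>>c1c(c(O)ccc1C(C)(C)C)C(c1cc(ccc1O)C(C)(C)C)c1cc(c[c:7]2c1OC[CH:5][CH2:2]2)C(C)(C)C`. C2-C7 forms, and C2-C5 becomes a single bond.

B: Is any bond drawn as breaking?

A: None. C7 is the ring carbon with the unpaired electron, and its neighbour bears the ether oxygen. On that oxygen hangs the allyl group: a methylene, then C5, then the terminal C2.

B: So C7 bonds to the terminal carbon, and C5 carries the unpaired electron in the product. What is the step called?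

A: The drawing shows a six-membered ring closure by an aryl radical on an allyl group.

B: Which groups stand around C7?

A: A tert-butyl group and a diarylmethyl group each stand meta to C7, and both aryl rings of that group carry a hydroxyl.

B: How far apart are C2 and C7 at the saddle point, and how much has the alkene bond stretched?

A: The optimised structure has a C2-C7 length of 2.33 Å at the saddle point, beside C2-C5 measuring 1.34 Å at the transition state. For comparison, the reactant shows C2-C5 measuring 1.32 Å at the path's start.

B: And the finished ring?

A: It has C2-C7 measuring 1.51 Å in the path's last minimum, next to a C2-C5 distance of 1.49 Å at the product end.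

B: How high does the barrier lie?

A: For the energies, barriers count from the starting minimum, as gas-phase electronic energy. Both geometries and energies were produced by OrbMol v2, which is a neural network potential. This step has a barrier of 4.9 kcal/mol. One initial conformer stands behind the barrier.

B: Where does the step finish?

A: The calculation places it at a reaction energy of -39.5 kcal/mol between the minima at either end. The potential was fitted to ωB97M-V/def2-TZVPD.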